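What does the step `C/C=[CH:4]\[NH:5][C:3](=O)[OH:6]>>C/C=[CH:4]\[OH:6].O=[C:3]=[NH:5]` do to its bonds, and how far, and which way, is the barrier of a step of its class corrected, with what margin for a further step?

The reacting atoms C3, N5, C4 and O6 form a ring of four atoms at the saddle point. The class of this step gathers steps that start from one molecule, drawn from two public data sets and recomputed at one level, in each of which, as here, a carbon-oxygen bond forms, a carbon-nitrogen bond breaks, a carbon-oxygen bond breaks and a carbon-nitrogen single bond becomes a double bond. The sorting looks at the changing bonds and at which of them share an atom, at nothing beyond in the molecule; the members hold up to 10 non-hydrogen atoms.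

The reactant `C/C=[CH:4]\[NH:5][C:3](=O)[OH:6]` is a carbamic acid whose nitrogen carries an alkenyl group. N5 bears one hydrogen and is bonded to C3 and to C4. C3 is the carbonyl carbon: besides N5 it bears a doubly bonded oxygen and the hydroxyl oxygen O6, and O6 bears one hydrogen. C4 bears one hydrogen and stands at one end of a carbon-carbon double bond, whose other carbon bears a methyl group and a hydrogen. C4-O6 forms between the alkenyl carbon and the hydroxyl oxygen. N5-C4 breaks, which parts the alkenyl group from the nitrogen. C3-O6 breaks, which parts the hydroxyl oxygen from the carbonyl carbon. N5-C3 rises to a double bond. The products are the enol `C/C=[CH:4]\[OH:6]`, where C4 now bears O6, and isocyanic acid `[NH:5]=[C:3]=O`, where C3 bears double bonds to N5 and to its oxygen.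

The two barriers are taken from the minimum at the reactant end of the path; one level serves throughout, B3LYP-D3(BJ)/def2-SVP, for geometries and harmonic frequencies too; free energies are for an ideal gas at 1 atm, 298.15 K; in this class one molecule passes through the saddle point. Three terms lead from the electronic barrier to the free energy of activation: zero-point energy, thermal enthalpy, and minus the temperature times the entropy, each as a change. This step's barrier goes from 85.0 kcal/mol in electronic energy to 81.2 kcal/mol in free energy: by -3.8 kcal/mol. Taken alone the entropy term amounts to -0.5 kcal/mol; with one molecule, translation is kept and rotation nearly so, and what changes is vibration. In the 134 steps counted for this class the median correction is -2.9 kcal/mol, four in five from -4.4 kcal/mol to -1.5 kcal/mol; this step's correction lies inside that range. For a further step of the class: its electronic barrier less 2.9 kcal/mol, margin 1.5 kcal/mol: enough in at least four of five counted steps. Here: 82.1 kcal/mol with the median correction, 81.2 kcal/mol by the calculation: 0.9 kcal/mol apart, inside the margin.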